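Question: how high is the barrier of the step drawn here, and what does the word barrier stand for when one saddle point carries several numbers?

In the reactant `COC(=O)[C:4]1=[C:8](c2ccc(Cl)cc2)[CH2:1][C:9](=O)[O:3][CH2:2]1`, C4 carries the methyl ester group and C8 carries the chlorophenyl group, and these two carbons share the ring double bond. C1 is a methylene between C8 and the carbonyl carbon C9; C2 is a methylene between C4 and the ring oxygen O3. The pyranone ring as drawn has six members. The step as drawn is `COC(=O)[C:4]1=[C:8](c2ccc(Cl)cc2)[CH2:1][C:9](=O)[O:3][CH2:2]1>>COC(=O)[C:4]([C:8](c1ccc(Cl)cc1)=[CH2:1])=[CH2:2].O=[C:9]=[O:3]`.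

As drawn, from left to right, this step is a retro-hetero-Diels-Alder loss of carbon dioxide from a 3,6-dihydro-2-pyranone to a diene.

C1-C9 and C2-O3 break. C1-C8 and C4-C2 rise to double bonds, C8-C4 drops to a single bond, and O3-C9 gains double-bond character as carbon dioxide leaves. How high is the saddle point on the way there? How far does that figure shift with the kind of energy, and how far with the level?

A zero has to be named first: barriers are counted from the reactant at its lowest located minimum; unless something else is named they are given in electronic energy, in the gas phase, at ωB97M-V/def2-TZVP//B3LYP-D3(BJ)/def2-SVP. On that footing the step has a barrier of 44.4 kcal/mol in electronic energy above the reactant at its lowest located minimum at ωB97M-V/def2-TZVP//B3LYP-D3(BJ)/def2-SVP in the gas phase.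

Now the kinds of energy, one at a time. Zero-point vibration enters first, and the step shows a barrier of 42.0 kcal/mol in electronic energy with zero-point energy above the reactant at its lowest located minimum at ωB97M-V/def2-TZVP//B3LYP-D3(BJ)/def2-SVP in the gas phase. Enthalpy comes next, with a barrier of 42.1 kcal/mol in enthalpy above the reactant at its lowest located minimum at ωB97M-V/def2-TZVP//B3LYP-D3(BJ)/def2-SVP in the gas phase. The calculation then places the saddle point at a barrier of 41.8 kcal/mol in free energy (harmonic, 1 atm) above the reactant at its lowest located minimum at ωB97M-V/def2-TZVP//B3LYP-D3(BJ)/def2-SVP in the gas phase. The other standard state gives a barrier of 41.8 kcal/mol in free energy (harmonic, 1 M) above the reactant at its lowest located minimum at ωB97M-V/def2-TZVP//B3LYP-D3(BJ)/def2-SVP in the gas phase.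

The treatment of low modes after Grimme gives each vibration an entropy between that of a harmonic oscillator and that of a free rotor, closer to the rotor the softer the vibration, while zero-point energy and enthalpy stay harmonic. This treatment yields a barrier of 41.9 kcal/mol in free energy (low modes after Grimme, 1 atm) above the reactant at its lowest located minimum at ωB97M-V/def2-TZVP//B3LYP-D3(BJ)/def2-SVP in the gas phase. Its counterpart for the other standard state is a barrier of 41.9 kcal/mol in free energy (low modes after Grimme, 1 M) above the reactant at its lowest located minimum at ωB97M-V/def2-TZVP//B3LYP-D3(BJ)/def2-SVP in the gas phase.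

What happens when the structures stay fixed and the level changes? With the saddle point and the minima on both sides kept as optimised at B3LYP-D3(BJ)/def2-SVP, the barrier in electronic energy above the reactant at its lowest located minimum in the gas phase comes to 38.7 kcal/mol at B3LYP-D3(BJ)/def2-SVP, 35.9 kcal/mol at B3LYP-D3(BJ)/def2-TZVP, 44.1 kcal/mol at PBE0-D3(BJ)/def2-SVP, 41.7 kcal/mol at PBE0-D3(BJ)/def2-TZVP and 44.4 kcal/mol at ωB97M-V/def2-TZVP.

Each of these levels can also be set against the level of the geometry itself. Staying with the same functional, in electronic energy in the gas phase, the change from B3LYP-D3(BJ)/def2-SVP to B3LYP-D3(BJ)/def2-TZVP//B3LYP-D3(BJ)/def2-SVP lowers the barrier, counted from the reactant at its lowest located minimum, by 2.8 kcal/mol. Turning to the second functional, in electronic energy in the gas phase, the change from B3LYP-D3(BJ)/def2-SVP to PBE0-D3(BJ)/def2-SVP//B3LYP-D3(BJ)/def2-SVP raises the barrier, counted from the reactant at its lowest located minimum, by 5.4 kcal/mol. For that functional with the other basis set, in electronic energy in the gas phase, the change from B3LYP-D3(BJ)/def2-SVP to PBE0-D3(BJ)/def2-TZVP//B3LYP-D3(BJ)/def2-SVP raises the barrier, counted from the reactant at its lowest located minimum, by 3.1 kcal/mol.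

The path ends at the diene `C=C(C(=C)c1ccc(Cl)cc1)C(=O)OC` and `O=C=O`. The step shows a reaction energy in electronic energy between the minima at the two ends of the path at B3LYP-D3(BJ)/def2-SVP in the gas phase that comes to -3.3 kcal/mol. It also has a reaction energy in electronic energy between the minima at the two ends of the path at ωB97M-V/def2-TZVP//B3LYP-D3(BJ)/def2-SVP in the gas phase that comes to -3.0 kcal/mol.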